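Two molecules meet here. The ring of `COc1cccc[n:5]1` has six atoms, five carbons and one nitrogen. That nitrogen is N5, and it carries no substituent outside the ring. One ring carbon next to N5 bears a methoxy group, joined through its oxygen, and the other ring carbon next to N5 bears a hydrogen. In `[CH3:3][Br:2]` the only carbon is C3, which carries three hydrogens and the bromine Br2.

With labels on the reacting atoms, the step is written `COc1cccc[n:5]1.[CH3:3][Br:2]>>COc1cccc[n+:5]1[CH3:3].[Br-:2]`. As drawn, from left to right, this step is a Menshutkin-type alkylation of an azine at nitrogen by an alkyl halide.

Reading across the arrow, N5-C3 is the new bond and C3-Br2 breaks. The right-hand side holds the cation `COc1cccc[n+:5]1[CH3:3]`, in which N5 is bonded to C3 and to its two ring neighbours and bears a formal positive charge, and the anion `[Br-]`. The methoxy group stays on its ring carbon, and C3 keeps its three hydrogens. Energies and distances along the way lie beyond the drawings, and the calculation supplies them.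

Two conventions first. Barriers are counted from the complex of the two partners; unless something else is named they are given in electronic energy, in a conductor-like polarizable continuum model of acetonitrile, at B3LYP-D3(BJ)/ma-def2-SVP (with p functions on hydrogen); the geometries were optimised in that medium too. The bond orders are of Wiberg's kind, in the IAO basis.

Both changing bonds have C3 at one end, with N5 at the other end of the new bond and Br2 at the other end of the one that breaks. How long are N5-C3 and C3-Br2 at the opening point of the stretch in which they change, and what is the energy there? 2% into the stretch of the path in which the bonds change, the electronic energy at B3LYP-D3(BJ)/ma-def2-SVP (with p functions on hydrogen) in a conductor-like polarizable continuum model of acetonitrile stands at 3.9 kcal/mol above the complex of the two partners; N5-C3 is 2.57 Å long (bond order 0.05), C3-Br2 is 2.00 Å long (0.93).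

The path runs in one stage. The high point of the path is next. Where along the stretch does the transition state lie? The transition state comes at 43% of the stretch of the path in which the bonds change.

How high does the transition state stand? The calculation finds a barrier of 11.9 kcal/mol in electronic energy above the complex of the two partners at B3LYP-D3(BJ)/ma-def2-SVP (with p functions on hydrogen) in a conductor-like polarizable continuum model of acetonitrile. Beside it stands a barrier of 16.9 kcal/mol in electronic energy above the complex of the two partners at ωB97M-V/def2-TZVP//B3LYP-D3(BJ)/ma-def2-SVP (with p functions on hydrogen) in a conductor-like polarizable continuum model of acetonitrile.

How much of the change in bond order has been made at the transition state? The two forming and breaking bonds have made 39% of their change in bond order at the transition state, on average: by that measure (under 40% early, over 60% late) it is early; where it lies on the way, in per cent of the stretch, is another measure.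

Turn once more to C3, with N5 and Br2 on its two bonds. How do N5-C3 and C3-Br2 stand at a point beyond the transition state? 77% into the stretch of the path in which the bonds change, the electronic energy at B3LYP-D3(BJ)/ma-def2-SVP (with p functions on hydrogen) in a conductor-like polarizable continuum model of acetonitrile stands at 0.9 kcal/mol below the complex of the two partners; N5-C3 is 1.79 Å long (bond order 0.73), C3-Br2 is 2.73 Å long (0.14). At 77% of that stretch the path is not yet at its end: the energy there lies 22.3 kcal/mol above the minimum at the product end of the path. The computed step has a -23.2 kcal/mol reaction energy in electronic energy between the minima at the two ends of the path at B3LYP-D3(BJ)/ma-def2-SVP (with p functions on hydrogen) in a conductor-like polarizable continuum model of acetonitrile.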